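Question: for the step `C[N:9](N[C:1](O)=[O:7])[CH:5]=O>>C[N:9]1N[C:1]1(O)[O:7][CH:5]=O`, follow the bond changes along the path, locate the transition state and give the height of the barrier.

The reactant `C[N:9]([CH:5]=O)N[C:1](=[O:7])O` is an open chain. N9 carries a methyl group, the formyl carbon C5 and the neighbouring nitrogen, which bears a hydrogen. That second nitrogen is joined to C1, the carbon of a carbamic acid group, and C1 holds a hydroxyl group and the doubly bonded oxygen O7. In the product `C[N:9]1N[C:1]1(O)[O:7][CH:5]=O`, N9, the second nitrogen and C1 make up a ring of three atoms, and C1 still carries its hydroxyl group. The formyl group now hangs on O7. Read off the drawings, N9-C1 forms and C5-O7 forms, N9-C5 breaks, and C1-O7 drops to a single bond. The four reacting atoms N9, C1, O7 and C5 form a ring of four atoms at the transition state.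

What would one expect from the structures alone? The forecaster reasoned that the product, with its small ring and without the amide conjugation of the formyl group on N9, should lie well above the relaxed open chain. From this the forecaster concluded that the transition state would be late and that the barrier would exceed that of ordinary acyl transfers. For the sequence, the forecaster pictured O7 reaching for C5 as the opening move, and it reasoned that N9-C5 would then weaken as the formyl group leaves the nitrogen. Only a released N9, the forecaster thought, could turn on C1 and close the ring. The forecaster therefore expected N9-C5 to change before N9-C1, and it expected a path in two stages through one saddle point, with acyl transfer preceding ring closure.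

Now the computed path, from the reactant end onward. Two conventions apply throughout: unless something else is named, an energy here is an electronic energy at B3LYP-D3(BJ)/def2-SVP in the gas phase, and a barrier is counted from the minimum at the reactant end of the path; and the bond orders are of Wiberg's kind, in the IAO basis and the charges are IAO charges. The place to look at near the start of the stretch is the four-atom ring, with all three bonds to be compared side by side: 25% into the stretch of the path in which the bonds change, the electronic energy at B3LYP-D3(BJ)/def2-SVP in the gas phase stands at 79.5 kcal/mol above the minimum at the reactant end of the path; N9-C1 is 1.55 Å long (bond order 0.63), C5-O7 is 1.94 Å long (0.29), N9-C5 is 1.61 Å long (0.72). Where is the top of the climb? The calculation finds that the transition state lies at 34% of the stretch of the path in which the bonds change. On the position of the saddle point, the blind forecast that the transition state would be late does not hold: judged by how far the bond changes have come, the transition state is central.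

The next thing to look at is the formyl carbon on the product side, between the nitrogen it leaves and the oxygen it joins: 75% into the stretch of the path in which the bonds change, the electronic energy at B3LYP-D3(BJ)/def2-SVP in the gas phase stands at 66.8 kcal/mol above the minimum at the reactant end of the path; N9-C1 is 1.42 Å long (bond order 0.94), C5-O7 is 1.41 Å long (0.90), N9-C5 is 2.38 Å long (0.06).

Do the bonds change one after the other? For the two forming bonds there is an answer: along the path N9-C1 changes before C5-O7. The guess that O7 would reach for C5 first, with acyl transfer preceding ring closure, therefore does not hold. For the breaking bond against the ring closure, the blind forecast that N9-C5 would change before N9-C1 along the path is one that the numbers lean against: they put N9-C1 ahead, though not by enough on every measure for a firm call. The forecast that the path would run in two stages does not hold: the path has a single stage.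

How high is the climb? The path itself has a barrier of 82.6 kcal/mol in electronic energy above the minimum at the reactant end of the path at B3LYP-D3(BJ)/def2-SVP in the gas phase. A single-point energy on the same geometries yields a barrier of 77.4 kcal/mol in electronic energy above the minimum at the reactant end of the path at ωB97M-V/def2-TZVP//B3LYP-D3(BJ)/def2-SVP in the gas phase. As to the height, the blind forecast of 48.0 kcal/mol for the barrier in electronic energy above the minimum at the reactant end of the path at B3LYP-D3(BJ)/def2-SVP in the gas phase came out 34.6 kcal/mol too low.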